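What happens to the atoms in `Oc1ccc(-[c:3]2nc[cH:5][n:2][n:8]2)cc1.CS[C:4]#[CH:7]>>CS[c:4]1[cH:5]cn[c:3](-c2ccc(O)cc2)[cH:7]1.[N:2]#[N:8]`, bond by bond?

C3-C7 and C5-C4 have to be made, and C3-N8 and N2-C5 have to be broken. The step drawn here, read from left to right, is a Diels-Alder reaction of a triazine or pyridazine with an alkyne in which dinitrogen leaves in the same kinetic step. From the saddle point the path followed at this level leads down to the aromatic ring and dinitrogen and passes the bicyclic adduct's geometry without stopping at a minimum.

Take the molecules in turn. The ring of `Oc1ccc(-[c:3]2nc[cH:5][n:2][n:8]2)cc1` is a six-membered triazine, and it runs from C3 to N8, on to N2 and C5, then through a carbon bearing one hydrogen and an unlabelled nitrogen back to C3. N8 and N2 are neighbours, and they separate C3 from C5, which stand opposite each other across the ring. C3 carries a phenyl ring with a hydroxy group in the para position, and C5 carries one hydrogen. The partner `[CH:7]#[C:4]SC` is a terminal alkyne: C7 carries one hydrogen, and C4 carries a sulfur atom that bears a methyl group.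

The product `CS[c:4]1[cH:5]cn[c:3](-c2ccc(O)cc2)[cH:7]1` is a pyridine, and its six-membered ring takes four atoms from the triazine and two from the alkyne. In that ring, C7 stands between C3 and C4, and C5 stands next to C4. C7-C4, drawn triple in the alkyne, is a ring bond of the pyridine. N8 and N2 leave as `[N:2]#[N:8]`, with N8-N2 drawn triple there.

Each barrier stands above the separated molecules; the level is B3LYP-D3(BJ)/def2-SVP throughout, and the kind of energy is electronic; the structures are the gas-phase ones throughout, and a solvent model is laid on them in single-point calculations. In a conductor-like polarizable continuum model of acetonitrile this step's barrier is 21.1 kcal/mol; in the SMD (solvation model based on density) continuum model of acetonitrile it is 21.8 kcal/mol; that makes a shift of +0.7 kcal/mol. With 208 steps of this class counted, a median shift of +0.9 kcal/mol is found, and a span of +0.4 kcal/mol to +1.4 kcal/mol for eight of ten; this step, itself counted, lies within that span. If a further step of this class is in question, the barrier in the SMD model of acetonitrile is estimated as the one in the conductor-like model of acetonitrile plus 0.9 kcal/mol; that estimate has a margin of 0.5 kcal/mol, the span's greatest distance from the median; the margin is on the shift alone, not on how true either model is; more than half of the median shift is margin here (0.5 kcal/mol of 0.9 kcal/mol): the direction carries to a further step, the size much less so. With this step's own numbers the rule reads 21.1 kcal/mol plus 0.9 kcal/mol, or 22.0 kcal/mol; in the SMD model of acetonitrile the calculation finds 21.8 kcal/mol; the gap, 0.2 kcal/mol, lies inside the margin; without the 0.9 kcal/mol of the rule the gap is 0.7 kcal/mol.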